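Exam question: what is the barrier of the step `O=[C:1]1[CH2:7][C@:3](c2ccccn2)(C(F)(F)F)[O:8]1>>O=[C:1]=[O:8].FC(F)(F)[C:3](c1ccccn1)=[CH2:7]`, and how does its number depend on the level of theory?

C3 carries a trifluoromethyl group and a pyridyl ring, and it is bonded to O8 and to the methylene carbon C7. C1 is the carbonyl carbon, bonded to C7 and O8. The lactone ring of the reactant has four members. As drawn, from left to right, this step is a loss of carbon dioxide from a beta-lactone ([2+2] cycloreversion to an alkene). C7-C1 and C3-O8 break, while C7-C3 and O8-C1 each rise to a double bond.

From the structures one would expect a polarised transition state with partial positive charge on C3 and partial negative charge on O8. The forecaster reasoned that the pyridyl ring would delocalise the charge on C3. It thought that the full substitution at C3 would also help. The forecaster argued that the trifluoromethyl group would destabilise cationic character at C3. It concluded that the two effects would partly cancel. It expected a barrier somewhat below that of a plain four-membered lactone.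

For the reaction energy, the forecaster reasoned that opening the ring and the great stability of carbon dioxide would make the balance downhill. It expected conjugation of the new double bond with the pyridine ring to add a little stabilisation. It expected the trifluoromethyl group on the alkene carbon to subtract a little. The forecaster concluded that the step would be clearly exothermic.

Now the numbers. The level is ωB97M-V/def2-TZVP//B3LYP-D3(BJ)/def2-SVP in the gas phase and the energies are given in electronic energy, unless something else is named; a barrier is counted from the reactant at its lowest located minimum. The calculation gives a 47.1 kcal/mol barrier in electronic energy above the reactant at its lowest located minimum at ωB97M-V/def2-TZVP//B3LYP-D3(BJ)/def2-SVP in the gas phase. The blind forecast of 38.0 kcal/mol for the barrier in electronic energy above the reactant at its lowest located minimum at ωB97M-V/def2-TZVP//B3LYP-D3(BJ)/def2-SVP in the gas phase lies 9.1 kcal/mol under the calculated value.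

The next question is what the choice of level does to this barrier. On the geometries optimised at B3LYP-D3(BJ)/def2-SVP, the saddle point's and those of the minima on both sides, the barrier in electronic energy above the reactant at its lowest located minimum in the gas phase comes to 38.6 kcal/mol at B3LYP-D3(BJ)/def2-SVP, 36.3 kcal/mol at B3LYP-D3(BJ)/def2-TZVP, 42.4 kcal/mol at PBE0-D3(BJ)/def2-TZVP and 47.1 kcal/mol at ωB97M-V/def2-TZVP. Two of these values also come as shifts. First, in electronic energy in the gas phase, the change from B3LYP-D3(BJ)/def2-SVP to B3LYP-D3(BJ)/def2-TZVP//B3LYP-D3(BJ)/def2-SVP lowers the barrier, counted from the reactant at its lowest located minimum, by 2.3 kcal/mol. Second, in electronic energy in the gas phase, the change from B3LYP-D3(BJ)/def2-SVP to PBE0-D3(BJ)/def2-TZVP//B3LYP-D3(BJ)/def2-SVP raises the barrier, counted from the reactant at its lowest located minimum, by 3.8 kcal/mol.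

That leaves where the step leads. The path ends with a -13.1 kcal/mol reaction energy in electronic energy between the minima at the two ends of the path at ωB97M-V/def2-TZVP//B3LYP-D3(BJ)/def2-SVP in the gas phase. The same two ends also come with a -16.2 kcal/mol reaction energy in electronic energy between the minima at the two ends of the path at B3LYP-D3(BJ)/def2-SVP in the gas phase. Carbon dioxide and the alkene, once apart, come to a -9.5 kcal/mol reaction energy in electronic energy between the separate, relaxed molecules of the two sides at ωB97M-V/def2-TZVP//B3LYP-D3(BJ)/def2-SVP in the gas phase. The blind forecast of -17.0 kcal/mol for the reaction energy in electronic energy between the separate, relaxed molecules of the two sides at ωB97M-V/def2-TZVP//B3LYP-D3(BJ)/def2-SVP in the gas phase lies 7.5 kcal/mol under the calculated value.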